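The forecaster reasoned from `c1ccc2nc(oc2c1C[N:9](C)CCN(C)C)N.[CH2:6](C(NC)=O)[Cl:7]>>CNC(=O)[CH2:6][N@+:9](C)(CCN(C)C)Cc1cccc2nc(N)oc12.[Cl-:7]` that two neutral partners would have to become a cation and an anion. The change drawn is a displacement of halide from an alkyl halide by a tertiary amine. To the forecaster, nothing around the partners would ease that growing separation of charge. It reasoned that this separation would be the main source of the barrier. The forecaster expected the carbonyl group next to C6 to soften that cost. It thought the carbonyl's acceptor orbital would mix with the breaking bond. It also thought the amide hydrogen might lean toward the departing chloride. The forecaster judged that the three carbon groups on N9 would hinder the approach. It expected the forming N9-C6 bond to stay somewhat long for that reason. The forecaster pictured a late transition state with the chloride leaving. It concluded that C6-Cl7 would be stretched well beyond its normal length. It expected N9-C6 to remain clearly longer than a finished bond, and it thought the late character would advance that bond somewhat.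

What has to be known to test all this? Numbers are needed, and their origin comes first. The geometries and energies were taken from OrbMol v2, which is a neural network potential. The scale is gas-phase free energy (298 K, 1 atm, low modes treated after Grimme), from the two partners' complex, unless noted.

The drawing names the atoms to watch: C6 is bonded to Cl7 on the left of the arrow and to N9 on the right. What, then, is the length of the bond that must break, in the reactant? The calculation returns C6-Cl7 at 1.80 Å in the path's first minimum. And how long is that bond at the transition state? The optimised structure there has C6-Cl7 at 2.33 Å in the transition state; the forecast of 2.35 Å for C6-Cl7 turned out 0.02 Å too long.

The other bond needs the same scrutiny. How far apart are the two atoms that must join? The saddle point shows an N9-C6 distance of 2.11 Å at the saddle point; the guess of 2.03 Å for N9-C6 came out 0.08 Å too short. For scale, the product has an N9-C6 length of 1.51 Å at the path's product end.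

A length is one measure. How much bond do those two distances amount to? GFN2-xTB provided both the charges and the Wiberg bond orders. The saddle point carries a bond order of 0.33 for N9-C6 in the transition state and a bond order of 0.50 for C6-Cl7.

One question remains, and the whole forecast led toward it: what does this arrangement of atoms cost? For this step the calculation yields a 28.7 kcal/mol barrier; the blind forecast of 23.0 kcal/mol for the barrier proved 5.7 kcal/mol too low. One starting conformer lies behind the barrier. The potential stands in for ωB97M-V/def2-TZVPD.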